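Put yourself where the forecaster stood. The forecaster saw the structures, the bonds that change, the level, the medium and what was asked; it saw no number of the calculation. You get the same view: `Oc1c(c(COCc2ccccc2)cc(c1O)C)[CH:5]=[O:3].[CH:4]1=[C:8]([N:1]2CCC[C@H]2C(=O)[OH:7])CCOC1>>Oc1c(O)c(c(cc1C)COCc1ccccc1)[C@@H:5]([C@@H:4]1/[C:8](CCOC1)=[N+:1]1\[C@H](C([O-:7])=O)CCC1)[OH:3]`. As drawn, the step is an addition of a proline enamine to an aldehyde.

What can you read off the drawing? On the left stand the substrate, with its aldehyde carbon C5 and oxygen O3, and the pyranone proline enamine, with N1 on C8 and a double bond from C8 to C4. The acid group of the enamine holds H7 on O7. Three bonds are marked: C5-C4 forms, O3-H7 forms and H7-O7 breaks. C8-C4 falls to a single bond, N1-C8 becomes double and C5-O3 becomes single. In the product N1 bears a positive charge and O7 a negative one.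

What did the forecaster make of this? The forecaster pictured one cyclic act, in which C4 would attack C5 while the acid would pass H7 from O7 to O3. The forecaster reasoned that in the gas phase the separated charge would stand bare, so the acid should hold its proton until the carbon-carbon bond was advanced. It expected a tight forming bond between C5 and C4. It argued that the charge growing on O3 would be so basic that H7 should sit close to O3 at the saddle point.

And the barrier? The forecaster judged the aldehyde a poor electrophile for this class. It reasoned that the groups on both ortho positions and the electrons of the two ring hydroxyl groups should weigh against attack at C5. It expected the attraction within the pre-organised pair to offset part of the intrinsic cost, and it concluded that a positive barrier should remain.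

Now for the calculation. The neural network potential OrbMol v2 gave both geometries and energies. Numbers mean gas-phase electronic energy, measured from the separate molecules.

How high is the saddle point? The step has a barrier of 5.0 kcal/mol. The blind forecast of 6.0 kcal/mol for the barrier turned out 1.0 kcal/mol too high. For the two sides you then read a reaction energy that comes to -9.0 kcal/mol between the isolated, relaxed molecules of both sides. A single starting conformer underlies the barrier.

Now look at the transition state itself. GFN2-xTB yielded the Wiberg bond orders. Around the reacting centre the structure carries a bond order of 1.31 for C8-C4 at the saddle, a bond order of 1.39 for N1-C8 and a bond order of 1.32 for C5-O3.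

What about the new carbon-carbon bond? The saddle point shows a bond order of 0.42 for C5-C4. The product holds C5-C4 at 1.55 Å at the path's product end, and the saddle point has C5-C4 at 2.00 Å at the saddle. The guess of 2.00 Å for C5-C4 was right to the printed digit.

Where is H7? On the acid side, the reactant has H7-O7 of length 0.98 Å at the reactant end of the path, and the saddle point has H7-O7 of length 1.04 Å in the transition structure with a bond order of 0.66 for H7-O7. On the other side you find a bond order of 0.18 for O3-H7, and the product holds O3-H7 at 1.02 Å in the path's last minimum. O3-H7 in the transition structure, 1.46 Å, is longer than H7-O7, 1.04 Å. The blind guess of 1.25 Å for O3-H7 in the transition state turned out 0.21 Å too short. The potential was trained to match ωB97M-V in def2-TZVPD. A fit to DFT on steps of this kind lowered the energy of the saddle point by three tenths of a kcal/mol. Zero-point energy is not part of the electronic energies, while a hydrogen moves in this step. Not drawn is a hydrogen bond at all three points, from a hydroxyl hydrogen of the substrate to O3.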